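`C[C@@:5]1(C(F)(F)F)[CH2:4][O:8][C:9]1=O`

A methyl group and a trifluoromethyl group sit on C5 of the reactant, and the whole reaction as drawn is `C[C@@:5]1(C(F)(F)F)[CH2:4][O:8][C:9]1=O>>C[C:5](C(F)(F)F)=[C:9]=O.[CH2:4]=[O:8]`. As drawn, from left to right, this step is a [2+2] cycloreversion of a beta-lactone to a ketene and a carbonyl compound. The reactant is a ring of four atoms: C5, the methylene carbon C4, the oxygen O8 and the carbonyl carbon C9, which closes the ring back onto C5. C4 bears two hydrogens and its two ring neighbours. O8 and C9 make up the ester link of the lactone, and the carbonyl oxygen on C9 carries no label in the drawing. C5 bears four different groups and is drawn with a fixed configuration. Two bonds break, C5-C4 and O8-C9. C5-C9, a single bond in the reactant, rises to a double bond in the ketene, where C9 bears two double bonds, one to C5 and one to its oxygen. C5 has three neighbours in the ketene, and the drawing gives it no stereo mark there. C4-O8, also a single bond in the reactant, rises to a double bond in formaldehyde, the second product.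

The barriers told here are electronic energies, all at B3LYP-D3(BJ)/def2-SVP; the geometries are those optimised in the gas phase, and a solvent model enters by single-point energies on them; barriers are heights above the reactant at its lowest located minimum. The barrier of this step is 63.1 kcal/mol in a conductor-like polarizable continuum model of acetonitrile, 63.7 kcal/mol in the SMD (solvation model based on density) continuum model of acetonitrile; that makes a shift of +0.6 kcal/mol. Taking the 167 counted steps of the class together, eight of ten shifts lie from +0.3 kcal/mol to +0.8 kcal/mol, around a median of +0.5 kcal/mol; this step is one of the counted; it lies within that span. Where a further step of this class comes in, add 0.5 kcal/mol to the value in the conductor-like model of acetonitrile, and the result estimates that step's barrier in the SMD model of acetonitrile, the margin being 0.3 kcal/mol (so far does the span reach from its median); such a margin leaves each model's own error aside; at 0.3 kcal/mol the margin is over half of the median's 0.5 kcal/mol: the rule says which way the barrier shifts rather than how far. This step's barrier by the rule is 63.1 kcal/mol plus 0.5 kcal/mol, which is 63.6 kcal/mol; the calculation in the SMD model of acetonitrile gives 63.7 kcal/mol; the gap, 0.1 kcal/mol, lies inside the margin; with nothing added the gap would be 0.6 kcal/mol.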